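In `CC(=O)Oc1ccc([C:8]#[N+:4][S-:7])cc1.N#C[C:9]#[C:1]C#N>>CC(=O)Oc1ccc(-[c:8]2[n:4][s:7][c:1](C#N)[c:9]2C#N)cc1`, the bonds that have to be made are C8-C9 and S7-C1, and no pair of atoms bonded on the left stands unbonded on the right. As drawn, from left to right, this step is a 1,3-dipolar cycloaddition of a nitrile sulfide to an alkyne. One reactant is a nitrile sulfide, a three-atom chain of C8, N4 and S7. C8 is joined to N4 by a triple bond, N4 bears a formal positive charge, and S7 bears a formal negative charge. C8 and S7 are the two ends of this chain, and these ends are the atoms that take on new partners. C8 carries a benzene ring, and an acetoxy group stands para to C8 on that ring. The other reactant is an alkyne with C9 and C1 as its triply bonded carbons, and each of these two carbons carries a cyano group. The two ends of the alkyne are alike as drawn, so either pairing of ends draws this one product. C8-C9 joins the carbon end of the chain to one alkyne carbon, and S7-C1 joins the sulfur end to the other. The product side is one neutral molecule, an isothiazole: a five-membered ring of three carbon atoms, one nitrogen atom and one sulfur atom. The formal charges on N4 and S7 are absent there. C8-N4 and C9-C1, each drawn triple on the left, are drawn as ring bonds on the right. The two reaction energies told here are taken between the separate, relaxed molecules of the two sides, as the product side's energy less the reactant side's; in this class two molecules become one; geometries, harmonic frequencies and energies are all computed at B3LYP-D3(BJ)/def2-SVP in the gas phase. This step's reaction energy: -76.7 kcal/mol in electronic energy, -73.5 kcal/mol with zero-point energy; the correction is +3.2 kcal/mol. The correction is a change in zero-point energy, the energy that every vibration keeps even at absolute zero: two molecules end as one, so free motion has turned into further vibrations, and the product side holds more zero-point energy. Over all 22,029 computed steps in which two molecules become one, whatever their class, none larger than 28 non-hydrogen atoms, +4.5 kcal/mol is the median correction, and from +3.4 kcal/mol to +5.6 kcal/mol lie four in five; for a step whose class is not counted, that gives: electronic reaction energy plus 4.5 kcal/mol, margin 1.1 kcal/mol. That count is mostly of cycloadditions, though, and a whole class of any kind can lie outside its margin. In this one class 396 steps are counted: median correction +4.1 kcal/mol, four fifths of them between +3.6 kcal/mol and +4.8 kcal/mol; the step told here stands under that range. The reaction energy with zero-point energy of a further step of this class is estimated by its electronic reaction energy plus 4.1 kcal/mol, the margin being 0.7 kcal/mol, that range's farthest reach from its median; such a margin covers the correction alone and says nothing of how accurate either reaction energy is. The coarser rule, worked on this step, gives -72.2 kcal/mol where the calculation has -73.5 kcal/mol: 1.3 kcal/mol apart, outside the coarser rule's margin of 1.1 kcal/mol. With the class's median instead, -76.7 kcal/mol plus 4.1 kcal/mol makes -72.6 kcal/mol, 0.9 kcal/mol away from the computed -73.5 kcal/mol, outside the class's margin of 0.7 kcal/mol; here the class's rule comes nearer. On the same geometries the more reliable ωB97M-V/def2-TZVP gives this step an electronic reaction energy of -88.1 kcal/mol.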